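The bonds to be made and broken stand in `COC(=O)C[C:5]#[N+:8][S-:9].C[C:3]#[C:1]c1ncco1>>COC(=O)C[c:5]1[n:8][s:9][c:1](-c2ncco2)[c:3]1C`: C5-C3 and S9-C1 form, and no bond breaks. C5-N8 and C3-C1 are drawn as triple bonds in the reactants and as ring bonds in the product, each between the same two atoms as at the start.

What carries these atoms? `COC(=O)C[C:5]#[N+:8][S-:9]` is a chain of three reacting atoms: C5 is triply bonded to N8, and N8 is singly bonded to S9. N8 bears the formal plus charge and S9 the formal minus charge. C5 carries a methylene group, and that methylene is joined to the methyl ester group. The other reactant, `C[C:3]#[C:1]c1ncco1`, holds the triple bond between C1 and C3. C3 carries a methyl group. C1 carries an oxazole ring, joined through the ring carbon that stands between the ring oxygen and the ring nitrogen.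

Which end meets which? The ends of the three-atom chain are C5 and S9, and the ends of the triple bond are C3 and C1. C5 meets C3, the carbon with the methyl group. S9 meets C1, the carbon with the oxazole ring. N8 takes on no new bond and stays between C5 and S9.

What comes out? The product `COC(=O)C[c:5]1[n:8][s:9][c:1](-c2ncco2)[c:3]1C` holds a five-membered ring of one sulfur, one nitrogen and three carbons. Going round it from sulfur, the atoms are S9, N8, C5, C3 and C1, and C1 closes back onto S9. The methyl group stands on C3, between the carbon with the ester arm and the carbon with the oxazole ring. The oxazole ring, the ester group and the methyl group are drawn unchanged, and no hydrogen moves. C5-C3 and S9-C1 form in the same step.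

How high is the barrier of this step? No structure was relaxed in a solvent: each number there rests on single points at the gas-phase geometries and is set against the gas phase; energies are electronic, at B3LYP-D3(BJ)/def2-SVP, the barrier counted from the complex of the two partners; 0.5 kcal/mol or less counts as about the same. The calculation finds a barrier of 19.1 kcal/mol in the gas phase. With the conductor-like model, acetonitrile raises the barrier by 0.2 kcal/mol; toluene raises it by 0.2 kcal/mol: both count as about the same as in the gas phase. With SMD, acetonitrile raises the barrier by 0.6 kcal/mol; toluene raises it by 0.6 kcal/mol. Which of the two continuum models is used, the conductor-like one or SMD, moves the barrier by no more than 0.5 kcal/mol for either solvent.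

The charges are IAO charges. The labelled atoms are C5, N8 and S9 in the reactant with the ester group and C1 and C3 in the reactant with the oxazole ring; at them C5-C3 and S9-C1 form, while C5-N8 and C3-C1 go from triple bonds to ring bonds of the product. At the transition state the labelled atoms bear about as much charge, signs aside, as at the reactant end of the path. Take 100 steps computed alike whose labelled atoms bear about as much charge, signs aside, at the transition state: acetonitrile in the conductor-like model lowers the barrier in 51 of them, leaves it about the same in 33 and raises it in 16; this step is among the 33 with about the same barrier; in SMD acetonitrile raises this step's barrier.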